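The reactant `C[C:3](O)([CH2:5]O)[NH:9][CH:7]=[O:1]` is built around one saturated carbon, C3, which carries four different groups: a methyl group, a hydroxyl group, the hydroxymethyl carbon C5 and the nitrogen N9. N9 bears one hydrogen and is joined to the formyl carbon C7, which in turn holds the hydrogen H7 and the oxygen O1. The products are carbon monoxide `[C-:7]#[O+:1]`, the imidic acid `[H]/[N:9]=[C:3](/C)O` and methanol `[CH3:5]O`. To get there, C3-C5 breaks, C7-H7 breaks, N9-C7 breaks and C5-H7 forms. C3-N9, drawn single in the reactant, rises to a double bond in the imidic acid, and C7-O1 rises from a double to a triple bond in carbon monoxide. Five of the named atoms, C5, C3, N9, C7 and H7, make up the ring through which the hydrogen passes, while O1 stands outside it.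

From the structures alone, the forecaster reasoned that a plain carbon-carbon single bond and a strong formyl carbon-hydrogen bond would both have to be given up in part before the new bonds return energy, so that the barrier should be very high. The forecaster argued that the nitrogen lone pair and the hydroxyl group on C3 would support positive character developing at C3 as C5 departs. It therefore expected C3-C5 to stretch before H7 is handed over to C5. Release of carbon monoxide from N9 was expected to trail the hydrogen transfer, so that the descent would first complete methanol and then expel carbon monoxide, in two stages. With bond breaking expected to be advanced and the hydrogen only partly transferred at the saddle point, the forecaster judged that the transition state would be central.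

Two conventions are needed for following the path: what follows is electronic energy at B3LYP-D3(BJ)/def2-SVP in the gas phase wherever nothing else is named, with each barrier counted from the minimum at the reactant end of the path, and bond orders are Wiberg bond orders in the IAO basis.

The place to look on the way up is the top of the path, where H7 stands between its two carbons: at 43% of the stretch of the path in which the bonds change the electronic energy at B3LYP-D3(BJ)/def2-SVP in the gas phase is 84.5 kcal/mol above the minimum at the reactant end of the path, with C5-H7 at 1.41 Å (bond order 0.44), C7-H7 at 1.38 Å (0.48), C3-C5 at 2.42 Å (0.28), N9-C7 at 1.55 Å (0.86). In the calculation, the transition state lies at 43% of the stretch of the path in which the bonds change. On the position of the saddle point, the blind forecast that the transition state would be central holds: judged by how far the bond changes have come, the transition state is central. Among the four bonds, C7-H7 and C5-H7 are about equally far along at the transition state, and at the transition state, N9-C7 is less advanced than C5-H7.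

The climb comes out as a barrier of 84.5 kcal/mol in electronic energy above the minimum at the reactant end of the path at B3LYP-D3(BJ)/def2-SVP in the gas phase. A single-point evaluation on the same geometries yields a barrier of 91.6 kcal/mol in electronic energy above the minimum at the reactant end of the path at ωB97M-V/def2-TZVP//B3LYP-D3(BJ)/def2-SVP in the gas phase. As to the height, the blind forecast of 75.0 kcal/mol for the barrier in electronic energy above the minimum at the reactant end of the path at B3LYP-D3(BJ)/def2-SVP in the gas phase lies 9.5 kcal/mol under the calculated value.

What remains to be inspected is the product end of the stretch, where the question is how the three fragments stand with respect to one another, and in particular what is left between N9 and C7: at 99% of the stretch of the path in which the bonds change the electronic energy at B3LYP-D3(BJ)/def2-SVP in the gas phase is 38.3 kcal/mol above the minimum at the reactant end of the path, with C5-H7 at 1.10 Å (bond order 0.93), C7-H7 at 2.20 Å (0.02), C3-C5 at 2.86 Å (0.01), N9-C7 at 2.16 Å (0.20).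

Whether the carbon-carbon cleavage and the hydrogen transfer can be put in sequence is a separate matter, and here the blind forecast that C3-C5 would change before C5-H7 along the path has the numbers leaning its way: they put C3-C5 ahead, though not by enough on every measure for a firm call. The forecast that the path would run in two stages does not hold: the path runs in one stage.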